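The bonds to be made and broken are named by the labels in `CC(C)C[C@H:9](C)[C:8](=O)[CH:6]=[N+:2]=[N-:5]>>CC(C)C[C@H:9](C)[CH:6]=[C:8]=O.[N:2]#[N:5]`. As drawn, from left to right, this step is a Wolff rearrangement. One bond forms and two break: C9-C6 is the new bond, while C9-C8 and C6-N2 are lost. C8-C6 rises to a double bond, and N2-N5, drawn as a double bond in the reactant, becomes the triple bond of dinitrogen. The reactant is an open-chain diazoketone of eight carbon atoms, with no ring anywhere in it. C8 is its carbonyl carbon, joined to the unlabelled oxygen atom, to C9 on one side and to C6 on the other. C6 is the diazo carbon and bears one hydrogen atom beside its bonds to C8 and N2. Within the diazo unit, N2 is the central atom and carries the formal positive charge, and N5 is the terminal atom and carries the formal negative charge. C9 is a stereocentre with a defined configuration as drawn. It bears one hydrogen atom, a methyl group and an isobutyl group, and all three stay on C9 throughout the reaction as drawn. No other molecule takes part: one reactant gives two products. The organic product is a ketene, in which C6 bears its hydrogen atom and C9, and C8 has two neighbours, C6 and the oxygen atom. Both nitrogen atoms leave as dinitrogen, with no bond to carbon. The geometries come from B3LYP-D3(BJ)/def2-SVP; the barriers, electronic energies in the gas phase, count from the reactant at its lowest located minimum. At M06-2X/def2-TZVP this step's barrier is 36.6 kcal/mol, at ωB97M-V/def2-TZVP 32.7 kcal/mol: a move by -3.9 kcal/mol. Eight of ten of the 101 steps of its class computed alike show a move between -4.3 kcal/mol and -3.7 kcal/mol, with a median of -4.0 kcal/mol: this step lies inside that span. In eight of ten or more of these steps the class's median, added to the barrier at M06-2X/def2-TZVP, gave the barrier at ωB97M-V/def2-TZVP to within 0.3 kcal/mol: on a next step of the class computed alike allow for that much. For this step too the sum came within the allowance: 32.6 kcal/mol, 0.1 kcal/mol from its barrier at ωB97M-V/def2-TZVP; without the median added the miss is 3.9 kcal/mol; this step is one of the 101 steps counted.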